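Student: In the cycloaddition of `C=CC(=O)C(F)(F)F` with `C1=COCCC1`, which of the new bonds closes first, and how high is the climb?

Tutor: Start with what the drawings show. In `FC(F)(F)[C:1]([CH:5]=[CH2:9])=[O:4]` the carbonyl carbon C1 bears a trifluoromethyl group, the oxygen O4 and the vinyl carbon C5, which is joined to the terminal methylene C9. In `C1CO[CH:6]=[CH:3]C1` the double bond runs between C6 and C3. C6 is attached to the ring oxygen, and C3 is attached to a ring methylene. The product `FC(F)(F)[C:1]1=[CH:5][CH2:9][C@H:3]2CCCO[C@H:6]2[O:4]1` holds these atoms in a ring. C9-C3 forms and O4-C6 forms. C5-C1 rises to a double bond. C9-C5 drops to a single bond, C1-O4 drops to a single bond and C3-C6 drops to a single bond. At the transition state the reacting atoms make a ring of six, and the path treated is the exo one.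

What would one expect from the structures alone? The forecaster reasoned that the trifluoromethyl group pulls electron density out of the carbonyl and, through conjugation, out of C9. It reasoned that the ring oxygen pushes density toward C3, and that C6 could carry positive charge next to that oxygen. The forecaster expected C3 and C9 to make the first contact, with the carbon-oxygen bond coming afterwards. A separated pair of charges was thought to be disfavoured in the gas phase, so the forecaster expected a single passage with no intermediate. The forecaster judged the two partners to be well matched and expected a low barrier. It reasoned that the summit would come with only the carbon-carbon bond partly made and the enone hardly reorganised, so the summit should lie early.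

Now follow the path. Two conventions come before the numbers: unless something else is named, an energy here is an electronic energy at B3LYP-D3(BJ)/def2-SVP in the gas phase, and a barrier is counted from the complex of the two partners, and bond orders are Wiberg bond orders in the IAO basis and charges are IAO charges.

Look at the two closing contacts at the top of the profile: at 38% of the stretch of the path in which the bonds change the electronic energy at B3LYP-D3(BJ)/def2-SVP in the gas phase is 18.4 kcal/mol above the complex of the two partners, with C9-C3 at 2.02 Å (bond order 0.50), O4-C6 at 2.34 Å (0.18). The calculation places the summit there, with an 18.4 kcal/mol barrier in electronic energy above the complex of the two partners at B3LYP-D3(BJ)/def2-SVP in the gas phase. On the same geometries a second functional yields a 22.0 kcal/mol barrier in electronic energy above the complex of the two partners at ωB97M-V/def2-TZVP//B3LYP-D3(BJ)/def2-SVP in the gas phase. As for the height, the blind forecast of 13.0 kcal/mol for the barrier in electronic energy above the complex of the two partners at B3LYP-D3(BJ)/def2-SVP in the gas phase was 5.4 kcal/mol too low. The blind forecast that the transition state would be early holds: judged by how far the bond changes have come, the transition state is early.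

Next, turn to the product end and look again at both contacts, the one to oxygen in particular: at 98% of the stretch of the path in which the bonds change the electronic energy at B3LYP-D3(BJ)/def2-SVP in the gas phase is 9.6 kcal/mol below the complex of the two partners, with C9-C3 at 1.55 Å (bond order 0.98), O4-C6 at 1.57 Å (0.79).

Your question about the sequence has its answer: the blind forecast that C9-C3 would change before O4-C6 along the path holds: along the path C9-C3 changes before O4-C6. Regarding the number of stages, the forecast that the path would run in one stage holds: along the path the bonds change in one stage.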